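Bonds to make and break, by label, in `C[Se:9]c1ccccc1Cl.C[C:8](=[O:1])[O:7][OH:3]>>C[Se@:9](c1ccccc1Cl)=[O:3].C[C:8]([OH:1])=[O:7]`: Se9-O3 and H3-O1 form, O3-H3 and O3-O7 break. As drawn, from left to right, this step is an oxidation of a selenide to the selenoxide by a peracid. Reading the drawing atom by atom: Se9 carries a methyl group and a phenyl ring with chlorine on the carbon next to the one bonded to selenium. In the peracid, O3 is bonded to H3 and to O7, and O7 is bonded to C8. So O3 passes to selenium and H3 passes to O1, all in the same step. On the acid side, C8-O1 drops to a single bond and O7-C8 rises to a double bond.

The saddle point and the minima on both sides were optimised at B3LYP-D3(BJ)/def2-SVP, and each other level here is a single point on those geometries. Open questions for later me: how high is the barrier at each level, what does each level give for the reaction energy, and how far does each barrier stand from the number at the geometry's own level?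

Convention for these notes: barriers are counted from the complex of the two partners; unless something else is named they are given in electronic energy, in the gas phase, at B3LYP-D3(BJ)/def2-SVP. The geometry's own level has a barrier in electronic energy above the complex of the two partners at B3LYP-D3(BJ)/def2-SVP in the gas phase that comes to 15.3 kcal/mol. The first single point gives a barrier in electronic energy above the complex of the two partners at PBE0-D3(BJ)/def2-SVP//B3LYP-D3(BJ)/def2-SVP in the gas phase that comes to 18.3 kcal/mol. Next comes a barrier in electronic energy above the complex of the two partners at M06-2X/6-31G(d)//B3LYP-D3(BJ)/def2-SVP in the gas phase that comes to 28.4 kcal/mol. The third single point carries a barrier in electronic energy above the complex of the two partners at M06-2X/def2-TZVP//B3LYP-D3(BJ)/def2-SVP in the gas phase that comes to 25.6 kcal/mol. The fourth closes the barrier list with a barrier in electronic energy above the complex of the two partners at ωB97X-D/def2-TZVP//B3LYP-D3(BJ)/def2-SVP in the gas phase that comes to 21.4 kcal/mol.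

Now the energy between the two ends of the path, in the same order of levels. The geometry's own level has a reaction energy of -32.5 kcal/mol in electronic energy between the minima at the two ends of the path at B3LYP-D3(BJ)/def2-SVP in the gas phase. The first single point gives a reaction energy of -32.4 kcal/mol in electronic energy between the minima at the two ends of the path at PBE0-D3(BJ)/def2-SVP//B3LYP-D3(BJ)/def2-SVP in the gas phase. Next comes a reaction energy of -27.1 kcal/mol in electronic energy between the minima at the two ends of the path at M06-2X/6-31G(d)//B3LYP-D3(BJ)/def2-SVP in the gas phase. The third single point carries a reaction energy of -36.1 kcal/mol in electronic energy between the minima at the two ends of the path at M06-2X/def2-TZVP//B3LYP-D3(BJ)/def2-SVP in the gas phase. The fourth closes this list with a reaction energy of -37.6 kcal/mol in electronic energy between the minima at the two ends of the path at ωB97X-D/def2-TZVP//B3LYP-D3(BJ)/def2-SVP in the gas phase.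

Back to the barrier, for the gap between each single point and the geometry's own level, same order again. For the first single point, set against B3LYP-D3(BJ)/def2-SVP, PBE0-D3(BJ)/def2-SVP//B3LYP-D3(BJ)/def2-SVP raises the barrier, counted from the complex of the two partners, by 3.0 kcal/mol, both in electronic energy in the gas phase. For the second, set against B3LYP-D3(BJ)/def2-SVP, M06-2X/6-31G(d)//B3LYP-D3(BJ)/def2-SVP raises the barrier, counted from the complex of the two partners, by 13.1 kcal/mol, both in electronic energy in the gas phase. For the third, set against B3LYP-D3(BJ)/def2-SVP, M06-2X/def2-TZVP//B3LYP-D3(BJ)/def2-SVP raises the barrier, counted from the complex of the two partners, by 10.3 kcal/mol, both in electronic energy in the gas phase. For the fourth, set against B3LYP-D3(BJ)/def2-SVP, ωB97X-D/def2-TZVP//B3LYP-D3(BJ)/def2-SVP raises the barrier, counted from the complex of the two partners, by 6.1 kcal/mol, both in electronic energy in the gas phase.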